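Which ring of atoms carries the bond changes in `Br[C:3]#[N+:4][O-:1].C[C:5](C)=[N:8]CC#N>>C[C:5]1(C)[O:1][N:4]=[C:3](Br)[N:8]1CC#N`, and what becomes of the bonds in it? As drawn, from left to right, this step is a 1,3-dipolar cycloaddition of a nitrile oxide to an imine. The ring holds five atoms: O1, N4 and C3 from one molecule, C5 and N8 from the other. Two molecules stand on the left. In the nitrile oxide `[O-:1][N+:4]#[C:3]Br`, O1 carries the formal negative charge, N4 carries the formal positive charge, and C3 bears a bromine atom; C3-N4 is drawn as a triple bond. The imine `C[C:5](C)=[N:8]CC#N` brings the double bond N8-C5: C5 bears two methyl groups, and N8 bears a methylene carbon with the cyano group on it. One molecule stands on the right, the ring compound `C[C:5]1(C)[O:1][N:4]=[C:3](Br)[N:8]1CC#N`, drawn with no formal charges. Two bonds are new there. C3-N8 forms between the carbon end of the nitrile oxide and the imine nitrogen, and O1-C5 forms between the oxygen end of the nitrile oxide and the imine carbon. In the same step N8-C5 drops to a single bond, and C3-N4, triple on the left, stands as a double bond on the right. No drawn bond breaks outright, and no atom leaves. The class is one in which two molecules become one; for both reaction energies the reactant side's energy is taken off the product side's: a difference between the separate, relaxed molecules of the two sides; everything here is at B3LYP-D3(BJ)/def2-SVP in the gas phase, the geometries and harmonic frequencies too. A correction of +3.5 kcal/mol leads from this step's reaction energy of -47.0 kcal/mol in electronic energy to -43.5 kcal/mol with zero-point energy. Every vibration keeps some energy even at absolute zero, its zero-point energy; two molecules end as one, so free motion has turned into further vibrations, and the product side holds more zero-point energy. Over 22,029 computed steps of every class in which two molecules become one (up to 28 non-hydrogen atoms), the middle one of the corrections is +4.5 kcal/mol; four in five stay between +3.4 kcal/mol and +5.6 kcal/mol; a step of an unknown class can go by this: add 4.5 kcal/mol to its electronic reaction energy, give or take 1.1 kcal/mol. That count is mostly of cycloadditions, though, and a whole class of any kind can lie outside its margin. For the 74 steps counted in this class alone the correction has a median of +4.1 kcal/mol and spans +3.5 kcal/mol to +5.0 kcal/mol in four cases of five; this step lies at the lower end of that range. With the class known, add 4.1 kcal/mol to a further step's electronic reaction energy to get the one with zero-point energy, with a margin of 0.9 kcal/mol, that range's farthest reach from its median; such a margin covers the correction alone and says nothing of how accurate either reaction energy is. On this step the coarser rule gives -42.5 kcal/mol against -43.5 kcal/mol computed: 1.0 kcal/mol apart, inside the coarser rule's margin of 1.1 kcal/mol. Worked with the class's median, -47.0 kcal/mol plus 4.1 kcal/mol comes to -42.9 kcal/mol, 0.6 kcal/mol from the computed -43.5 kcal/mol, inside the class's margin of 0.9 kcal/mol; on this step the class's rule is the closer of the two.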